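Question: for the addition of `[CH2:8]=[CH2:6]` to `C[CH:5]1N[C:9]1(N)[OH:7]`, which gives `CCC(C)NC(N)=O`, describe the bond changes, locate the transition state on the path, and state the barrier.

The reacting atoms form a ring of six atoms: H7, O7, C9, C5, C6 and C8. With labels the reaction is `C[CH:5]1N[C:9]1(N)[OH:7].[CH2:8]=[CH2:6]>>C[CH:5](N[C:9](N)=[O:7])[CH2:6][CH3:8]`. In the first reactant, C5 and C9 are two corners of a three-membered ring whose other corner is a nitrogen atom. C5 carries a methyl group, and C9 carries an amino group and the hydroxyl group O7-H7. The second reactant is the two-carbon alkene, C6 and C8.

Going round the six atoms, the drawn structures require four bonds to be made or unmade. C5-C6 forms and C8-H7 forms, so the alkene is attached at both of its ends. C5-C9 breaks, which opens the small ring, and O7-H7 breaks, which frees the hydrogen for C8. Along with this, C9-O7 rises to a double bond and C6-C8 drops to a single bond. The product is an open chain in which C5 bears the new ethyl arm and the nitrogen links C5 to the carbonyl carbon C9.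

Three things are open. Does the path have one stage or several? Where on it does the transition state lie? Which of the changing bonds has come further at that place?

Two conventions come before any number. For the bonds, the bond orders are of Wiberg's kind, in the IAO basis. For the energies, the level is B3LYP-D3(BJ)/def2-SVP in the gas phase and the energies are given in electronic energy, unless something else is named; a barrier is counted from the complex of the two partners.

On the shape of the path, the path has a single stage. The place to look at near the reactant end is the small ring and the hydroxyl group, set against the two contacts to the alkene: at 25% of the stretch of the path in which the bonds change the electronic energy at B3LYP-D3(BJ)/def2-SVP in the gas phase is 29.9 kcal/mol above the complex of the two partners, with C8-H7 at 1.72 Å (bond order 0.11), C5-C6 at 2.45 Å (0.12), O7-H7 at 1.00 Å (0.73), C5-C9 at 1.79 Å (0.67).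

Next to ask is where the top of the profile lies. In the calculation, the transition state comes at 43% of the stretch of the path in which the bonds change, and judged by how far the bond changes have come, the transition state is early. The climb to it comes out as a 37.4 kcal/mol barrier in electronic energy above the complex of the two partners at B3LYP-D3(BJ)/def2-SVP in the gas phase; single points on the same geometries yield a 47.1 kcal/mol barrier in electronic energy above the complex of the two partners at ωB97M-V/def2-TZVP//B3LYP-D3(BJ)/def2-SVP in the gas phase.

How do the bonds compare at the saddle point? For the ring bond and the new carbon-carbon bond, C5-C9 is further along than C5-C6 at the transition state. For the two bonds to the moving hydrogen, O7-H7 and C8-H7 are about equally far along at the transition state.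

What remains is the product end, where the thing to check is the distance between C5 and C6 and the separation of the atoms that were bonded in the reactant: at 98% of the stretch of the path in which the bonds change the electronic energy at B3LYP-D3(BJ)/def2-SVP in the gas phase is 17.4 kcal/mol below the complex of the two partners, with C8-H7 at 1.09 Å (bond order 0.91), C5-C6 at 1.88 Å (0.92), O7-H7 at 1.82 Å (0.04), C5-C9 at 2.24 Å (0.03).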